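`O=[C:2]=[CH:4]Cl.Clc1ccccc1[CH:8]=[O:1]>>O=[C:2]1[C@@H:4](Cl)[C@@H:8](c2ccccc2Cl)[O:1]1`

`O=[C:2]=[CH:4]F.Clc1ccccc1[CH:8]=[O:1]>>O=[C:2]1[C@H:4](F)[C@H:8](c2ccccc2Cl)[O:1]1`

The two reactions shown share their class: either one, taken from left to right as drawn, is a [2+2] cycloaddition of a ketene with a carbonyl compound to a beta-lactone.

The chloro member and the fluoro member share one partner, an aromatic aldehyde in which C8 carries the carbonyl oxygen O1 and is attached to a benzene ring; that ring holds a chlorine on the carbon next to the point of attachment. The other partner on each left-hand side is a ketene: C2 bears a terminal oxygen and is doubly bonded to C4, and C4 bears one hydrogen and one halogen. The right-hand side of each reaction is a single molecule built on a four-membered ring of C2, C4, C8 and O1. Two bonds stand in that ring that the left-hand side lacks: C4-C8 forms and C2-O1 forms. C4-C2 and C8-O1, each double on the left-hand side, each drops to a single bond. The one group changed is the halogen on C4, which is chlorine in the chloro member and fluorine in the fluoro member. On the left-hand side it sits on C4, a ketene carbon whose bonds change; on the right-hand side it sits on that same atom, a ring carbon joined to C2 and C8.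

Neither the kind of energy nor the medium changes: each number is an electronic reaction energy in the gas phase; for both members the reaction energy is taken between the separate, relaxed molecules of the two sides, right-hand side less left-hand side; the four numbers rest on the structures optimised at B3LYP-D3(BJ)/def2-SVP; lower means further towards the negative; at 1.0 kcal/mol or less apart, two reaction energies are too close to call.

Taken at B3LYP/def2-SVP, the reaction energy is -28.7 kcal/mol in the chloro member's case and -37.1 kcal/mol in the fluoro member's; the two differ by 8.4 kcal/mol, with the fluoro member the lower.

At B3LYP-D3(BJ)/def2-SVP the reaction energy of the chloro member is -35.7 kcal/mol and that of the fluoro member -42.2 kcal/mol, so that the fluoro member lies 6.5 kcal/mol lower.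

On paper, the fluoro member's reaction forwards and the chloro member's backwards add up to an exchange, whose energy is the fluoro member's reaction energy less the chloro member's.

Putting B3LYP-D3(BJ)/def2-SVP in place of B3LYP/def2-SVP shifts the chloro member's reaction energy by -7.0 kcal/mol and the fluoro member's by -5.1 kcal/mol; that takes the difference from -8.4 kcal/mol to -6.5 kcal/mol: a change of 1.9 kcal/mol.

For this class the count runs over 461 pairs, which draw on 357 reactions: a pair's difference changes by a median of 0.9 kcal/mol, against 5.4 kcal/mol for a reaction energy alone, both as sizes; in eight pairs out of ten the change is 1.5 kcal/mol or less; a lower member is named at B3LYP/def2-SVP in 396 pairs; at B3LYP-D3(BJ)/def2-SVP that member stays lower in 379, gives way in none, and the call is too close in 17; this pair was itself counted for the class.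

On a further pair from this class, carry the difference at B3LYP/def2-SVP over unchanged; eight times out of ten the difference at B3LYP-D3(BJ)/def2-SVP lies within 1.5 kcal/mol of that; the lower member stays the lower in 379 of 396 pairs that can be ranked; single reaction energies are shifted at least twice as much, 5.4 kcal/mol against 0.9 kcal/mol in the median; what is measured is the change of level, not the error of either level.

Carried over unchanged, this pair's difference would be off by 1.9 kcal/mol, outside the 1.5 kcal/mol allowed; at B3LYP/def2-SVP as at B3LYP-D3(BJ)/def2-SVP, the lower reaction energy belongs to the fluoro member.

How often such an estimate holds was counted on some computed cases of the class; for further cases it may hold less often.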